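In `N#C[C@H:4]1[C:8](=O)[CH:5]=[C:2]1c1ccoc1>>N#C/[CH:4]=[C:2](/c1ccoc1)[CH:5]=[C:8]=O`, the cyano group sits on C4, which also carries one hydrogen and stands next to the carbonyl carbon C8. The furan ring sits on C2, and C5, which also bears one hydrogen, lies between C2 and C8. These four carbons make up the ring of the reactant, with a double bond between C5 and C2. Reading across the arrow, C8-C4 breaks, C2-C4 rises to a double bond, C5-C2 drops to a single bond and C8-C5 rises to a double bond. The product is an open chain in which C4, C2, C5 and C8 stand in a row, with the cyano group at one end and the oxygen at the other. As drawn, from left to right, this step is an electrocyclic ring opening of a cyclobutenone to a vinylketene.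

The saddle point and the minima on both sides were optimised at B3LYP-D3(BJ)/def2-SVP, and every other level here is a single point on those geometries. How high is the barrier at that level? What does each single point give for the same saddle point? What becomes of the reaction energy? And by how much, and in which direction, does each barrier differ from the one at the geometry's own level?

The level is B3LYP-D3(BJ)/def2-SVP in the gas phase and the energies are given in electronic energy, unless something else is named; a barrier is counted from the minimum at the reactant end of the path. Opening the ring faces a barrier in electronic energy above the minimum at the reactant end of the path at B3LYP-D3(BJ)/def2-SVP in the gas phase that comes to 21.3 kcal/mol. On the same geometries, the first single point gives a barrier in electronic energy above the minimum at the reactant end of the path at B3LYP-D3(BJ)/def2-TZVP//B3LYP-D3(BJ)/def2-SVP in the gas phase that comes to 19.5 kcal/mol. A second returns a barrier in electronic energy above the minimum at the reactant end of the path at PBE0-D3(BJ)/def2-TZVP//B3LYP-D3(BJ)/def2-SVP in the gas phase that comes to 22.7 kcal/mol. The third yields a barrier in electronic energy above the minimum at the reactant end of the path at ωB97X-D/def2-SVP//B3LYP-D3(BJ)/def2-SVP in the gas phase that comes to 26.7 kcal/mol. The fourth delivers a barrier in electronic energy above the minimum at the reactant end of the path at ωB97X-D/def2-TZVP//B3LYP-D3(BJ)/def2-SVP in the gas phase that comes to 24.8 kcal/mol. The fifth ends the series with a barrier in electronic energy above the minimum at the reactant end of the path at ωB97X-D/6-311+G(d,p)//B3LYP-D3(BJ)/def2-SVP in the gas phase that comes to 25.3 kcal/mol.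

Now the two ends of the path. The step carries a -4.6 kcal/mol reaction energy in electronic energy between the minima at the two ends of the path at B3LYP-D3(BJ)/def2-SVP in the gas phase. The same two minima receive a -6.1 kcal/mol reaction energy in electronic energy between the minima at the two ends of the path at B3LYP-D3(BJ)/def2-TZVP//B3LYP-D3(BJ)/def2-SVP in the gas phase from the first single point and a -1.1 kcal/mol reaction energy in electronic energy between the minima at the two ends of the path at PBE0-D3(BJ)/def2-TZVP//B3LYP-D3(BJ)/def2-SVP in the gas phase from the second. The third assigns a -0.2 kcal/mol reaction energy in electronic energy between the minima at the two ends of the path at ωB97X-D/def2-SVP//B3LYP-D3(BJ)/def2-SVP in the gas phase, and the fourth a -1.7 kcal/mol reaction energy in electronic energy between the minima at the two ends of the path at ωB97X-D/def2-TZVP//B3LYP-D3(BJ)/def2-SVP in the gas phase. The fifth assigns a -1.0 kcal/mol reaction energy in electronic energy between the minima at the two ends of the path at ωB97X-D/6-311+G(d,p)//B3LYP-D3(BJ)/def2-SVP in the gas phase.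

That leaves the differences in the barrier, taken in the same order. To begin, set against B3LYP-D3(BJ)/def2-SVP, B3LYP-D3(BJ)/def2-TZVP//B3LYP-D3(BJ)/def2-SVP lowers the barrier, counted from the minimum at the reactant end of the path, by 1.8 kcal/mol, both in electronic energy in the gas phase. Next, set against B3LYP-D3(BJ)/def2-SVP, PBE0-D3(BJ)/def2-TZVP//B3LYP-D3(BJ)/def2-SVP raises the barrier, counted from the minimum at the reactant end of the path, by 1.4 kcal/mol, both in electronic energy in the gas phase. Then, set against B3LYP-D3(BJ)/def2-SVP, ωB97X-D/def2-SVP//B3LYP-D3(BJ)/def2-SVP raises the barrier, counted from the minimum at the reactant end of the path, by 5.4 kcal/mol, both in electronic energy in the gas phase. In the fourth case, set against B3LYP-D3(BJ)/def2-SVP, ωB97X-D/def2-TZVP//B3LYP-D3(BJ)/def2-SVP raises the barrier, counted from the minimum at the reactant end of the path, by 3.5 kcal/mol, both in electronic energy in the gas phase. And in the fifth, set against B3LYP-D3(BJ)/def2-SVP, ωB97X-D/6-311+G(d,p)//B3LYP-D3(BJ)/def2-SVP raises the barrier, counted from the minimum at the reactant end of the path, by 4.0 kcal/mol, both in electronic energy in the gas phase.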